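`CCC[C@@H]1C[C@:4]2(C)[N:1]=[CH:3][C@H:2]1[N:7]=[N:6]2`

C4-N6 and N7-C2 are the two bonds that have to break in `CCC[C@@H]1C[C@:4]2(C)[N:1]=[CH:3][C@H:2]1[N:7]=[N:6]2>>CCC[C@@H]1C[C:4](C)=[N:1][CH:3]=[CH:2]1.[N:7]#[N:6]`. As drawn, from left to right, this step is a retro-Diels-Alder loss of dinitrogen from the bicyclic adduct of an azine and an alkene.

Which atoms carry what in the reactant? C4 and C2 are the bridgeheads. C4 bears a methyl group and C2 a hydrogen atom. Three bridges of two atoms each join them: N1 and C3, double-bonded, with N1 on C4, C3 on C2 and a hydrogen atom on C3; N6 and N7, double-bonded, with N6 on C4 and N7 on C2; and a methylene on C4 joined to a methine on C2 that carries the propyl group. Any two bridges close a six-membered ring.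

Where do the two bridge nitrogen atoms go? N6 and N7 leave as dinitrogen, and N6-N7 rises to a triple bond.

What remains? One six-membered ring remains: C4-N1 rises to a double bond, C2-C3 rises to a double bond, and C3-N1 drops to a single bond. C4 is now an imine carbon bearing the methyl group, and C2 an alkene carbon bearing one hydrogen atom.

Gas phase, electronic energies, barriers from the reactant at its lowest located minimum; the geometries come from B3LYP-D3(BJ)/def2-SVP. From B3LYP-D3(BJ)/def2-SVP to ωB97M-V/def2-TZVP this step's barrier goes from 7.3 kcal/mol to 10.8 kcal/mol: by +3.5 kcal/mol. The class's own record, 376 steps computed alike: a median move of +3.3 kcal/mol, eight of ten from +2.8 kcal/mol to +3.8 kcal/mol: this step lies inside that span. For a next step of this class computed alike: add the class's median to the barrier at B3LYP-D3(BJ)/def2-SVP and allow for 0.5 kcal/mol: in eight of ten or more of these steps the sum lay that near the barrier at ωB97M-V/def2-TZVP. On this step itself the barrier at B3LYP-D3(BJ)/def2-SVP lies 3.5 kcal/mol from the one at ωB97M-V/def2-TZVP; the median added brings it to 10.6 kcal/mol, 0.2 kcal/mol away: within the allowance. This step is one of the 376 steps counted.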